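`CC(=O)[CH:5]=[N+:8]=[N-:3].CC(C)OC[C:6]#[CH:2]`

Two bonds have to be made here, C5-C2 and N3-C6, and no bond has to be broken outright; the reaction as drawn is `CC(=O)[CH:5]=[N+:8]=[N-:3].CC(C)OC[C:6]#[CH:2]>>CC(=O)[C@H:5]1[N:8]=[N:3][C:6](COC(C)C)=[CH:2]1`. The step drawn here, read from left to right, is a 1,3-dipolar cycloaddition of a diazo compound to an alkyne. Take the two partners one at a time. In `CC(=O)[CH:5]=[N+:8]=[N-:3]` the atoms C5, N8 and N3 form a chain, with a formal plus charge on N8 and a formal minus charge on N3. C5 also carries a hydrogen and the carbonyl group, and that carbonyl group plays no part in the bonds being made. In `CC(C)OC[C:6]#[CH:2]` the triple bond runs between C2 and C6. C2 is the terminal carbon and holds a hydrogen, while C6 carries the side chain with the ether oxygen. Put C5 onto C2 and N3 onto C6, and C5, N8, N3, C6 and C2 make a ring of five atoms, which is what `CC(=O)[C@H:5]1[N:8]=[N:3][C:6](COC(C)C)=[CH:2]1` shows. Reading the two drawings against each other, C5-N8 drops to a single bond, and C2-C6 goes from a triple bond to a double bond inside the ring. C5 keeps its hydrogen and its carbonyl group, C6 keeps its side chain, and C2 keeps its hydrogen. That much comes from the drawings alone. For the rest the computed path has to speak. Energies are given in electronic energy at B3LYP-D3(BJ)/def2-SVP in the gas phase and a barrier is counted from the complex of the two partners, unless something else is named, and by bond order is meant the Wiberg bond order in the IAO basis, by charge the IAO charge.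

Start with the pairs C5 and C2, N3 and C6. In the calculation, 1% into the stretch of the path in which the bonds change, the electronic energy at B3LYP-D3(BJ)/def2-SVP in the gas phase stands at 10.3 kcal/mol above the complex of the two partners; C5-C2 is 2.56 Å long (bond order 0.07), N3-C6 is 2.58 Å long (0.05).

Where does the transition state lie? The transition state is reached at 32% of the stretch of the path in which the bonds change. At that point, how long are C5-C2 and N3-C6? 32% into the stretch of the path in which the bonds change, the electronic energy at B3LYP-D3(BJ)/def2-SVP in the gas phase stands at 18.3 kcal/mol above the complex of the two partners; C5-C2 is 2.19 Å long (bond order 0.32), N3-C6 is 2.29 Å long (0.27). And how high is this pass? The calculation gives a barrier of 18.3 kcal/mol at B3LYP-D3(BJ)/def2-SVP in the gas phase, in electronic energy, above the complex of the two partners. Beside it stands a barrier of 20.7 kcal/mol at ωB97M-V/def2-TZVP//B3LYP-D3(BJ)/def2-SVP in the gas phase, in electronic energy, above the complex of the two partners. In the optimised transition state the reacting atoms form a ring of five atoms, and the carbonyl group on C5 is s-trans, with its oxygen on the side of its bond to C5 away from the double bond C5-N8. How far have the two forming bonds come at the transition state? Early or late is judged here by the bond orders: on average the two forming bonds have come 28% of their way at the transition state (early under 40%, late over 60%), which makes it early; the place on the way, in per cent of the stretch, is a second measure. The path has a single stage.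

On the other side of the pass, C5-C2 and N3-C6 are the bonds to look at. In the computed path, 98% into the stretch of the path in which the bonds change, the electronic energy at B3LYP-D3(BJ)/def2-SVP in the gas phase stands at 32.2 kcal/mol below the complex of the two partners; C5-C2 is 1.52 Å long (bond order 0.99), N3-C6 is 1.55 Å long (0.99). The point at 98% of that stretch is not the path's end: its energy stands 10.5 kcal/mol above the minimum at the product end of the path. For the step as a whole the calculation has a reaction energy of -42.7 kcal/mol at B3LYP-D3(BJ)/def2-SVP in the gas phase, in electronic energy, between the minima at the two ends of the path.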